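Which number is "the barrier" of this step, when one saddle point can be quoted in several ways?

The bonds to make in `CC[C:4]#[N+:8][CH2-:5].COC[C:9]#[N:3]>>CC[C:4]1=[N:8][CH2:5][N:3]=[C:9]1COC` are C4-C9 and C5-N3, and no bond is drawn as breaking. C5, the methylene end of `[CH2-:5][N+:8]#[C:4]CC`, bonds to N3. C4, which carries the ethyl group, bonds to C9, which carries the methoxymethyl group. C9-N3 is triple in the nitrile and double in the product, and C4-N8 also goes from triple to double. The product `CCC1=NCN=C1COC` is a five-membered ring. As drawn, from left to right, this step is a 1,3-dipolar cycloaddition of a nitrile ylide to a nitrile.

Two questions are open. How high is the climb to the saddle point once a kind of energy and a zero are fixed? How far does that figure move when either of them changes?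

Barriers are counted from the separated molecules; unless something else is named they are given in electronic energy, in the gas phase, at ωB97M-V/def2-TZVP//B3LYP-D3(BJ)/def2-SVP. The calculation gives the step a barrier of 4.8 kcal/mol in electronic energy above the separated molecules at ωB97M-V/def2-TZVP//B3LYP-D3(BJ)/def2-SVP in the gas phase.

Now the kinds of energy, one at a time, each from the same zero. Zero-point energy comes in first, and the step then has a barrier of 6.0 kcal/mol in electronic energy with zero-point energy above the separated molecules at ωB97M-V/def2-TZVP//B3LYP-D3(BJ)/def2-SVP in the gas phase. The enthalpy of activation is the difference in enthalpy between the saddle point and the starting point of the count, which is the electronic energy difference with the zero-point and thermal terms included. On the enthalpy scale the step shows a barrier of 5.6 kcal/mol in enthalpy above the separated molecules at ωB97M-V/def2-TZVP//B3LYP-D3(BJ)/def2-SVP in the gas phase. Free energy is the next kind, and here the step carries a barrier of 18.1 kcal/mol in free energy (harmonic, 1 atm) above the separated molecules at ωB97M-V/def2-TZVP//B3LYP-D3(BJ)/def2-SVP in the gas phase. The Grimme treatment of the low modes brings a barrier of 18.9 kcal/mol in free energy (low modes after Grimme, 1 atm) above the separated molecules at ωB97M-V/def2-TZVP//B3LYP-D3(BJ)/def2-SVP in the gas phase. A change of standard state leads to a barrier of 16.2 kcal/mol in free energy (harmonic, 1 M) above the separated molecules at ωB97M-V/def2-TZVP//B3LYP-D3(BJ)/def2-SVP in the gas phase. For the Grimme treatment the same change leads to a barrier of 17.0 kcal/mol in free energy (low modes after Grimme, 1 M) above the separated molecules at ωB97M-V/def2-TZVP//B3LYP-D3(BJ)/def2-SVP in the gas phase.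

The second question concerns the zero of the count. The two partners can be taken as separated molecules, or as the complex they form, which is the minimum at the reactant end of the path. Taking that minimum as the zero, the calculation has a barrier of 10.1 kcal/mol in electronic energy above the complex of the two partners at ωB97M-V/def2-TZVP//B3LYP-D3(BJ)/def2-SVP in the gas phase. In free energy the same zero yields a barrier of 15.5 kcal/mol in free energy (harmonic, 1 M) above the complex of the two partners at ωB97M-V/def2-TZVP//B3LYP-D3(BJ)/def2-SVP in the gas phase. The Grimme treatment yields a barrier of 13.3 kcal/mol in free energy (low modes after Grimme, 1 M) above the complex of the two partners at ωB97M-V/def2-TZVP//B3LYP-D3(BJ)/def2-SVP in the gas phase.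

There remains the place where the step ends. The step has a reaction energy in electronic energy between the minima at the two ends of the path at ωB97M-V/def2-TZVP//B3LYP-D3(BJ)/def2-SVP in the gas phase that comes to -60.4 kcal/mol. The geometry level has a reaction energy in electronic energy between the minima at the two ends of the path at B3LYP-D3(BJ)/def2-SVP in the gas phase that comes to -56.6 kcal/mol.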